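Which bonds have to be made and broken in `C/[N:9]=[N+:5](\C)[N-:6]c1cccc(F)c1.FC(F)(F)[C:3]#[CH:1]>>C[N:9]1[N:5](C)[N:6](c2cccc(F)c2)[CH:1]=[C:3]1C(F)(F)F`?

Two bonds have to be made, N9-C3 and N6-C1, and none of the drawn bonds breaks. As drawn, from left to right, this step is a 1,3-dipolar cycloaddition of an azimine to an alkyne.

Take the left side. The azimine `C/[N:9]=[N+:5](\C)[N-:6]c1cccc(F)c1` is a chain of three nitrogens. N9 at one end carries a methyl group and is double-bonded to N5. N5, the middle atom, carries the second methyl group and a formal positive charge. N6 at the other end carries a formal negative charge and a phenyl ring with a fluorine meta to the point of attachment. The alkyne `[CH:1]#[C:3]C(F)(F)F` has two carbons joined by a triple bond: C1 carries a hydrogen, and C3 carries a trifluoromethyl group.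

On the right side stands one molecule, `C[N:9]1[C:3](C(F)(F)F)=[CH:1][N:6](c2cccc(F)c2)[N:5]1C`, a five-membered ring of N9, N5, N6, C1 and C3. The new N9-C3 bond joins one end of the nitrogen chain to the carbon with the trifluoromethyl group. The new N6-C1 bond joins the other end to the carbon with the hydrogen. N9-N5 drops to a single bond. C3-C1, a triple bond on the left, is a double bond in the ring. The formal charges on N5 and N6 are gone from the drawing of the product, where all three ring nitrogens are neutral.

Both levels are run on one set of geometries, from B3LYP-D3(BJ)/def2-SVP; each reaction energy is taken between the separate, relaxed molecules of the two sides; the energies are electronic, in the gas phase. The reaction energy of this step is -55.8 kcal/mol at B3LYP/def2-SVP, -63.8 kcal/mol at B3LYP-D3(BJ)/def2-SVP: a shift of -8.0 kcal/mol. Within the class, over 413 counted steps, the same change of level shifts the reaction energy by -8.1 kcal/mol in the median, by -9.8 kcal/mol to -6.8 kcal/mol in eight of ten; among those counted, this step lies inside that span. With a further step of this class in hand, the estimate of the reaction energy at B3LYP-D3(BJ)/def2-SVP is the value at B3LYP/def2-SVP less 8.1 kcal/mol; 1.7 kcal/mol is the margin (how far that span reaches from its median); what the margin covers is the shift's spread among the counted steps, not the error of either level. Worked on this step, -55.8 kcal/mol less 8.1 kcal/mol makes -63.9 kcal/mol, where B3LYP-D3(BJ)/def2-SVP gives -63.8 kcal/mol, a gap of 0.1 kcal/mol, inside the margin.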